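`C[C:5]1=[C:4](c2ccncc2)[C:6](=[O:3])[C:1](=[O:8])[O:9]1`

Which groups stand at the reacting atoms? Two carbonyl groups lie side by side in the reactant: C1 carries O8, C6 carries O3, and C1-C6 joins them. Next to C1 stands the ring oxygen O9. Next to C6 stands C4, which bears a pyridine ring through the carbon opposite the pyridine nitrogen. The reaction as drawn is `C[C:5]1=[C:4](c2ccncc2)[C:6](=[O:3])[C:1](=[O:8])[O:9]1>>C[C:5]([C:4](c1ccncc1)=[C:6]=[O:3])=[O:9].[C-:1]#[O+:8]`.

The step drawn here, read from left to right, is a loss of carbon monoxide from a furan-2,3-dione to an alpha-oxoketene.

What is each molecule? The left side is a single molecule with a ring of five atoms, and O9 closes that ring by its bonds to C1 and C5. C5 bears a methyl group and is doubly bonded to C4. The right side holds two molecules. One is carbon monoxide, made of C1 and O8, with a negative formal charge on C1 and a positive one on O8. The other is an open chain in which C5 is a ketone carbon and C6 is the ketene carbon.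

Which bonds are gone, and which are new? O9-C1 and C1-C6 break, and C1 leaves with O8. No pair of atoms apart on the left is joined on the right. Among the atoms still bonded, O9-C5 rises to a double bond, C6-C4 rises to a double bond, and C4-C5 drops to a single bond. C1-O8, double on the left, is a triple bond on the right.

Both reaction energies are differences between the separate, relaxed molecules of the two sides, product side less reactant side; everything here is at B3LYP-D3(BJ)/def2-SVP in the gas phase, the geometries and harmonic frequencies too; in this class one molecule becomes two. The electronic reaction energy of this step, 23.9 kcal/mol, becomes 19.5 kcal/mol with zero-point energy: the correction amounts to -4.4 kcal/mol. Splitting one molecule into two turns some vibrations into free motion; each vibration holds zero-point energy even at absolute zero, and the product side carries less of that energy. Over 8,144 computed steps of every class in which one molecule becomes two (up to 24 non-hydrogen atoms), the median of the corrections is -3.8 kcal/mol and four in five fall between -5.0 kcal/mol and -2.4 kcal/mol; for any such step of a class not counted here: take 3.8 kcal/mol off its electronic reaction energy; margin 1.4 kcal/mol. Among 350 counted steps of this class the median correction is -4.3 kcal/mol; -4.5 kcal/mol to -3.9 kcal/mol holds four in five; the step told here stands inside that range. The class's rule gives a further step's reaction energy with zero-point energy as its electronic reaction energy less 4.3 kcal/mol, give or take 0.4 kcal/mol, that range's farthest reach from its median; the two margins come from how far the corrections scatter; the error of the level itself is in neither. This step by the coarser rule: 20.1 kcal/mol, against 19.5 kcal/mol from the calculation, a gap of 0.6 kcal/mol, inside that rule's margin of 1.4 kcal/mol. With the class known, 23.9 kcal/mol less 4.3 kcal/mol comes to 19.6 kcal/mol, which leaves 0.1 kcal/mol to the computed 19.5 kcal/mol, inside the class's margin of 0.4 kcal/mol; here the class's rule comes nearer. B3LYP-D3(BJ)/def2-SVP puts this step's electronic reaction energy too high: on the same geometries ωB97M-V/def2-TZVP gives +16.9 kcal/mol.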